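`[Au+:2]<-1(<-[C:3](#[C:6]1c1c([NH2:1])c(NC(c2ccc3c(cccc3)c2O)=[O:5])ccc1)C)<-[P:4](C(C)C)(C(C)C)C(C)C`

Next to the gold atom Au2 I find a phosphine and an alkyne. I write the step down before I reason about it. `[Au+:2]<-1(<-[C:3](#[C:6]1c1c([NH2:1])c(NC(c2ccc3c(cccc3)c2O)=[O:5])ccc1)C)<-[P:4](C(C)C)(C(C)C)C(C)C>>[Au:2]([C:6]1=[C:3]([NH2+:1]c2c(cccc12)NC(c1c(O)c2ccccc2cc1)=[O:5])C)<-[P:4](C(C)C)(C(C)C)C(C)C`

An arrow in the drawing marks a ligand atom that lends electrons to the metal, and neighbouring carbons with arrows are held side-on as one unit. In the starting complex Au2 bears triisopropylphosphine. The source of both energies and geometries is a neural network potential, OrbMol v2.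

Now I read the alkyne. It is C3-C6, with a methyl group on C3 and a benzene ring on C6. The neighbouring ring carbon holds the amine N1, which carries H1 and a further hydrogen. The next ring carbon holds an amide nitrogen. The amide carbonyl oxygen is O5, and the carbonyl carbon holds a naphthalene ring with a hydroxyl group on the adjacent carbon. The whole carries one positive charge, and no counterion was included. The start drawing places that charge on Au2, and the end drawing places it on N1.

By the drawing, C3-N1 forms, and Au2-C3 breaks. The step is the closure of a five-membered ring by a neighbouring heteroatom on a gold-bound alkyne. In the end drawing the new ring holds N1, C3, C6 and the ring carbons between them, fused to the benzene ring, while Au2 keeps C6 and P4.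

I have questions. How far has N1 come at the top? Has gold let go of C3 by then? Does gold slide onto C6? Does H1 stay near O5? What does the climb cost?

I take the new bond first. C3-N1 goes from 2.37 Å at the top to 1.50 Å at the finish. Au2-C3 is 2.67 Å at the top, against 2.30 Å at the outset and 3.07 Å at the finish. Au2-C6 is 2.31 Å at the outset, 2.12 Å at the top and 2.07 Å at the finish. At the top the angle Au2-C6-C3 comes to 102°; it is 74° at the outset and 127° at the finish. At the top C6-C3 is 1.25 Å; it is 1.23 Å at the outset and 1.34 Å at the finish. The angle P4-Au2-C6 moves from 175° at the top to 179° at the finish. At the outset the distance H1···O5 is 2.0 Å, at the top 2.0 Å, at the finish 1.8 Å.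

Now I turn to the energies. OrbMol v2 approximates ωB97M-V/def2-TZVPD, and a small network taught at that level on like steps corrected its electronic energies. Zero-point energy is left out of the electronic energies. The measure is gas-phase electronic energy, from the starting minimum. The step has to cross a 15.6 kcal/mol barrier. One initial conformer underlies the barrier. The step ends 10.7 kcal/mol below its start. I also read a return barrier of 26.3 kcal/mol. Just this step of the cycle was calculated.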